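Read from the drawn structures, `[CH2:9]=[C:5](C)[CH2:2][O:3][c:7]1cc[cH:6][cH:10][cH:1]1` is an ether in which O3 joins a benzene ring at C7 to a methallyl chain at C2. The central carbon of that chain, C5, carries a methyl group and a double bond to the terminal methylene C9. C1 is the ring carbon next to C7 and bears a hydrogen; C10 and C6 continue the ring beyond it. In the product `[CH2:2]=[C:5](C)[CH2:9][C@@H:1]1[CH:10]=[CH:6]C=C[C:7]1=[O:3]` the chain is attached to C1 through C9, and C7 carries a carbonyl oxygen. Two bonds change as drawn: C1-C9 forms and O3-C2 breaks. Around them, C7-O3 rises to a double bond, C2-C5 rises to a double bond, and C5-C9 drops to a single bond. The six atoms O3, C2, C5, C9, C1 and C7 make up the ring of the transition state, which on this path has the boat shape.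

From the structures alone, the forecaster reasoned that the ring gives up its special stabilization in this step and that the barrier should therefore exceed that of a simple allyl vinyl ether. It thought that the methyl group on C5 would help only marginally. The forecaster expected the boat arrangement to cost something over the chair, and its guess for the barrier was built on that. The forecaster pictured a single saddle with no intermediate, so the bond changes should come as one event. It reasoned that bonding at the ring carbon would be costly until the ether bond had stretched, so the cleavage was expected to run in front of the bond formation. The forecaster judged that the transition state should sit midway.

Two conventions are needed for the walk along the path: charges are IAO charges and bond orders are Wiberg bond orders in the IAO basis, and what follows is electronic energy at B3LYP-D3(BJ)/def2-SVP in the gas phase wherever nothing else is named, with each barrier counted from the minimum at the reactant end of the path.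

On the reactant side of the summit the thing to look at is the ether linkage set against the gap between the methylene end and the ring carbon. The calculation gives the following position of the atoms: 24% into the stretch of the path in which the bonds change, the electronic energy at B3LYP-D3(BJ)/def2-SVP in the gas phase stands at 29.5 kcal/mol above the minimum at the reactant end of the path; C1-C9 is 2.55 Å long (bond order 0.09), O3-C2 is 1.81 Å long (0.65).

Where does the summit stand? According to the calculation, the transition state comes at 55% of the stretch of the path in which the bonds change. As to its location, the blind forecast that the transition state would be central holds: judged by how far the bond changes have come, the transition state is central. At the top the calculation gives a barrier of 38.9 kcal/mol in electronic energy above the minimum at the reactant end of the path at B3LYP-D3(BJ)/def2-SVP in the gas phase. A single-point energy on the same geometry yields a barrier of 46.1 kcal/mol in electronic energy above the minimum at the reactant end of the path at ωB97M-V/def2-TZVP//B3LYP-D3(BJ)/def2-SVP in the gas phase. On the height, the blind forecast of 35.0 kcal/mol for the barrier in electronic energy above the minimum at the reactant end of the path at B3LYP-D3(BJ)/def2-SVP in the gas phase came out 3.9 kcal/mol too low.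

Beyond the summit the same two distances are worth reading again, now on the product side. There, 76% into the stretch of the path in which the bonds change, the electronic energy at B3LYP-D3(BJ)/def2-SVP in the gas phase stands at 35.1 kcal/mol above the minimum at the reactant end of the path; C1-C9 is 1.99 Å long (bond order 0.63), O3-C2 is 2.38 Å long (0.10).

What remains is how the two changes are spaced. In the calculation O3-C2 reaches half of its change at 37% of the stretch of the path in which the bonds change, whereas C1-C9 reaches half of its change at 64% of that stretch. On the sequence, the blind forecast that O3-C2 would change before C1-C9 along the path holds: along the path O3-C2 changes before C1-C9. On the number of events along the way, the forecast that the path would run in one stage holds: along the path the bonds change in one stage.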